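I start with the drawing: `c1ccc(-[c:4]2nc[cH:8][n:6][n:3]2)cc1.Br[C:5]#[CH:7]>>Br[c:5]1[cH:8]cn[c:4](-c2ccccc2)[cH:7]1.[N:6]#[N:3]`. A phenyl group sits on C4. N3 is bonded to C4, and N6 is bonded to N3 and to C8. C8 carries a hydrogen. On the alkyne, bromine sits on C5 and a hydrogen sits on C7. The six-membered ring on the left holds three nitrogens. So C4-C7 and C8-C5 must form, and C4-N3 and N6-C8 must break. N3 and N6 leave as dinitrogen. A pyridine ring remains, with bromine on C5 and the phenyl group on C4.

The step drawn here, read from left to right, is a Diels-Alder reaction of a triazine or pyridazine with an alkyne in which dinitrogen leaves in the same kinetic step. From the saddle point the path followed at this level leads down to the aromatic ring and N2 and passes the bicyclic adduct's geometry without stopping at a minimum.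

How hard should this be? The forecaster reasoned that three ring nitrogens would make the ring electron-poor and that this would drive the reaction. It expected the alkyne to be a poor partner, since one bromine would activate it only weakly. How far down should the step go? The forecaster expected a strong driving force because two carbon-carbon bonds would form. It reasoned that a pyridine ring in place of the triazine would add to that, and that dinitrogen with its triple bond would add more.

Now I need numbers, and I fix what they mean. I take this convention: barriers are counted from the separated molecules; unless something else is named they are given in electronic energy, in the gas phase, at ωB97M-V/def2-TZVP//B3LYP-D3(BJ)/def2-SVP.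

The calculation gives a 24.0 kcal/mol barrier in electronic energy above the separated molecules at ωB97M-V/def2-TZVP//B3LYP-D3(BJ)/def2-SVP in the gas phase. The blind forecast of 27.0 kcal/mol for the barrier in electronic energy above the separated molecules at ωB97M-V/def2-TZVP//B3LYP-D3(BJ)/def2-SVP in the gas phase was 3.0 kcal/mol too high.

That is one saddle point, and I can quote its height in several kinds of energy. I go through them in turn. With zero-point energy included, I have a 24.4 kcal/mol barrier in electronic energy with zero-point energy above the separated molecules at ωB97M-V/def2-TZVP//B3LYP-D3(BJ)/def2-SVP in the gas phase. In enthalpy I read a 23.7 kcal/mol barrier in enthalpy above the separated molecules at ωB97M-V/def2-TZVP//B3LYP-D3(BJ)/def2-SVP in the gas phase. The harmonic treatment yields a 36.0 kcal/mol barrier in free energy (harmonic, 1 atm) above the separated molecules at ωB97M-V/def2-TZVP//B3LYP-D3(BJ)/def2-SVP in the gas phase.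

Low modes after Grimme means that each vibration's entropy lies between that of a harmonic oscillator and that of a free rotor, the softer the vibration the closer to the rotor, while zero-point energy and enthalpy stay harmonic. That treatment brings a 36.5 kcal/mol barrier in free energy (low modes after Grimme, 1 atm) above the separated molecules at ωB97M-V/def2-TZVP//B3LYP-D3(BJ)/def2-SVP in the gas phase.

Now the standard state. The harmonic version stands at a 34.1 kcal/mol barrier in free energy (harmonic, 1 M) above the separated molecules at ωB97M-V/def2-TZVP//B3LYP-D3(BJ)/def2-SVP in the gas phase. The version after Grimme stands at a 34.6 kcal/mol barrier in free energy (low modes after Grimme, 1 M) above the separated molecules at ωB97M-V/def2-TZVP//B3LYP-D3(BJ)/def2-SVP in the gas phase.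

So far I have counted from the separated molecules. The two partners also form a complex, a minimum of its own. That zero gives a 27.7 kcal/mol barrier in electronic energy above the complex of the two partners at ωB97M-V/def2-TZVP//B3LYP-D3(BJ)/def2-SVP in the gas phase. Next comes a 32.0 kcal/mol barrier in free energy (harmonic, 1 M) above the complex of the two partners at ωB97M-V/def2-TZVP//B3LYP-D3(BJ)/def2-SVP in the gas phase.

Where does the step lead? The calculation reports a reaction energy of -106.3 kcal/mol in electronic energy between the separate, relaxed molecules of the two sides at ωB97M-V/def2-TZVP//B3LYP-D3(BJ)/def2-SVP in the gas phase. The blind forecast of -66.0 kcal/mol for the reaction energy in electronic energy between the separate, relaxed molecules of the two sides at ωB97M-V/def2-TZVP//B3LYP-D3(BJ)/def2-SVP in the gas phase was 40.3 kcal/mol too high. The path has a reaction energy of -104.5 kcal/mol in electronic energy between the minima at the two ends of the path at ωB97M-V/def2-TZVP//B3LYP-D3(BJ)/def2-SVP in the gas phase. I also note a reaction energy of -101.4 kcal/mol in electronic energy between the minima at the two ends of the path at B3LYP-D3(BJ)/def2-SVP in the gas phase.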